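Look first at what sits on the reacting atoms. In `Cl[C:6]#[N+:2][O-:8]` the carbon C6 carries a chlorine, N2 bears the formal positive charge and O8 the negative one. In `O=C1CCC[CH:4]=[C:5]1F` the ring has six atoms; C4 carries a hydrogen and a methylene neighbour, while C5 carries the fluorine and stands next to the carbonyl carbon. Which bonds must appear? C6-C4 forms and O8-C5 forms, and the product `O=C1CCC[C@H:4]2[C:6](Cl)=[N:2][O:8][C@@:5]12F` has a new ring of five atoms fused to the cyclohexanone.

What would you say about the energies with nothing but these drawings? The forecaster reasoned that the chlorine on the dipole should bring its frontier orbitals closer to those of the enone. It reasoned that this should keep the climb small. The forecaster argued that the ring alkene with its fluorine should add some cost, and that the conjugation with the carbonyl would be given up on the way. For the reaction energy, the forecaster reasoned that trading two pi bonds for two sigma bonds should release a great deal. It expected the lost enone conjugation, the fluorinated quaternary carbon and the fused ring system to take some of that back.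

Now you need a convention: the level is ωB97M-V/def2-TZVP//B3LYP-D3(BJ)/def2-SVP in the gas phase and the energies are given in electronic energy, unless something else is named; a barrier is counted from the separated molecules. For this saddle point the calculation gives a barrier of 8.6 kcal/mol in electronic energy above the separated molecules at ωB97M-V/def2-TZVP//B3LYP-D3(BJ)/def2-SVP in the gas phase. On the height of the climb, the blind forecast of 13.0 kcal/mol for the barrier in electronic energy above the separated molecules at ωB97M-V/def2-TZVP//B3LYP-D3(BJ)/def2-SVP in the gas phase came out 4.4 kcal/mol too high. The two sides of the equation are separated by a reaction energy of -62.5 kcal/mol in electronic energy between the separate, relaxed molecules of the two sides at ωB97M-V/def2-TZVP//B3LYP-D3(BJ)/def2-SVP in the gas phase. The blind forecast of -38.0 kcal/mol for the reaction energy in electronic energy between the separate, relaxed molecules of the two sides at ωB97M-V/def2-TZVP//B3LYP-D3(BJ)/def2-SVP in the gas phase came out 24.5 kcal/mol too high.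

Is that the only barrier you can quote for this saddle point? Walk through the kinds of energy with me. With the vibrations' lowest levels included, going from electronic energy to electronic energy with zero-point energy at B3LYP-D3(BJ)/def2-SVP in the gas phase moves the barrier, counted from the separated molecules, by 0.7 kcal/mol, which counts as about the same. As for the enthalpy, going from electronic energy to enthalpy at B3LYP-D3(BJ)/def2-SVP in the gas phase moves the barrier, counted from the separated molecules, by 0.1 kcal/mol, which counts as about the same. Then comes the free energy: going from electronic energy to free energy (harmonic, 1 atm) at B3LYP-D3(BJ)/def2-SVP in the gas phase raises the barrier, counted from the separated molecules, by 14.3 kcal/mol. You then have a barrier of 22.9 kcal/mol in free energy (harmonic, 1 atm) above the separated molecules at ωB97M-V/def2-TZVP//B3LYP-D3(BJ)/def2-SVP in the gas phase. Treat the low modes differently and you quote a barrier of 22.1 kcal/mol in free energy (low modes after Grimme, 1 atm) above the separated molecules at ωB97M-V/def2-TZVP//B3LYP-D3(BJ)/def2-SVP in the gas phase. What about the standard state? For dissolved species the usual reference is a concentration of one mole per litre for each species, in place of a gas at one atmosphere. On that reference the same saddle point has a barrier of 20.2 kcal/mol in free energy (low modes after Grimme, 1 M) above the separated molecules at ωB97M-V/def2-TZVP//B3LYP-D3(BJ)/def2-SVP in the gas phase.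

Last question: what do other levels say on the same geometries? Set side by side, on the geometries optimised at B3LYP-D3(BJ)/def2-SVP, the saddle point's and those of the minima on both sides, the barrier in electronic energy above the separated molecules in the gas phase comes to 2.9 kcal/mol at B3LYP-D3(BJ)/def2-SVP, 8.2 kcal/mol at M06-2X/6-311+G(d,p), 3.7 kcal/mol at PBE0-D3(BJ)/def2-SVP and 8.6 kcal/mol at ωB97M-V/def2-TZVP. Against the geometry's own level, in electronic energy in the gas phase, the change from B3LYP-D3(BJ)/def2-SVP to M06-2X/6-311+G(d,p)//B3LYP-D3(BJ)/def2-SVP raises the barrier, counted from the separated molecules, by 5.3 kcal/mol. For the remaining functional, in electronic energy in the gas phase, the change from B3LYP-D3(BJ)/def2-SVP to PBE0-D3(BJ)/def2-SVP//B3LYP-D3(BJ)/def2-SVP moves the barrier, counted from the separated molecules, by 0.9 kcal/mol, which counts as about the same.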